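`[H]/N=[C:1](\O[CH:7]=[C:2](C)C)[NH2:6]>>[H]/N=[C:1]1\O[CH:7]1[C:2](C)(C)[NH2:6]`

This step is classed by the bonds that change in it: a carbon-carbon bond forms, a carbon-nitrogen bond forms, a carbon-nitrogen bond breaks and a carbon-carbon double bond becomes a single bond; the other members are steps that start from one molecule, taken from two public data sets and computed anew, that share this pattern. The sorting looks at the changing bonds and at which of them share an atom, at nothing beyond in the molecule; the members hold up to 10 non-hydrogen atoms.

The bonds to make are C1-C7 and C2-N6, the bond to break is C1-N6, and C2-C7 drops to a single bond. The reactant is an open chain. C1 carries three neighbours: a doubly bonded imine nitrogen with one hydrogen on it, the amino nitrogen N6, and an oxygen. That oxygen leads on to C7, a vinyl carbon with one hydrogen, and C7 is doubly bonded to C2, which carries two methyl groups. The amino nitrogen N6 has to pass from C1 to C2, the other end of the double bond, and C1 has to take up C7 in its place. At the saddle point the reacting atoms C1, C7, C2 and N6 form a ring of four atoms. What is new in the product is a ring of three atoms, made of C1, the oxygen and C7. C1 now bears C7 where it bore the amino group, and C2 now bears that amino group beside its two methyl groups.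

Gas phase, electronic energies, barriers from the minimum at the reactant end of the path; the geometries come from B3LYP-D3(BJ)/def2-SVP. Between B3LYP-D3(BJ)/def2-SVP and ωB97M-V/def2-TZVP this step's barrier moves by -2.0 kcal/mol: from 82.6 kcal/mol to 80.6 kcal/mol. Of its class 182 steps are computed alike: for them that move has a median of -1.7 kcal/mol, and eight of ten lie between -3.8 kcal/mol and +2.4 kcal/mol: this step lies inside that span. The class's median move, -1.7 kcal/mol, is smaller than the allowance, so it is the allowance that counts; take the barrier at B3LYP-D3(BJ)/def2-SVP of a next step computed alike and add the median of its class; the barrier at ωB97M-V/def2-TZVP should lie within 4.1 kcal/mol of that: in the class itself that held for eight of ten or more of the steps. If nothing is added, this step's barrier at B3LYP-D3(BJ)/def2-SVP is 2.0 kcal/mol off the one at ωB97M-V/def2-TZVP; the class's median added gives a sum of 80.9 kcal/mol, 0.3 kcal/mol away: within the allowance. The 182 steps counted include this step.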